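`[CH2:7]1[N:2]([CH2:6][C@@H:5]([NH:4]c2c3nc(-c4c(Cl)cccc4)n(c3ncn2)-c2ccc(Cl)cc2)[CH2:1][CH2:3]1)S(=O)(=O)C`

The part that moves is the saturated ring C7-C3-C1-C5-C6-N2 of this molecule: `[CH2:7]1[N:2]([CH2:6][C@@H:5]([NH:4]c2c3nc(-c4c(Cl)cccc4)n(c3ncn2)-c2ccc(Cl)cc2)[CH2:1][CH2:3]1)S(=O)(=O)C`

What happens here is a piperidine ring moving out of its chair.

The ring nitrogen N2 carries a methylsulfonyl group. C6 lies between N2 and C5, and C5 is the only substituted ring carbon: it carries N4, an amino nitrogen that joins the ring to a purine. The purine bears a chlorophenyl group on a carbon, with its chlorine on the carbon beside the point of attachment. It bears a second chlorophenyl group on a ring nitrogen, with its chlorine opposite the point of attachment. C1, C3 and C7 are plain methylene carbons that complete the ring.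

The origin of coordinates and energies is OrbMol v2, which is a neural network potential.

The drawing leaves several questions open. Which chair is the start, the one with N4 axial on C5 or the one with N4 equatorial? What shape does the ring reach at the end of the step? The chair is the one in which N4 on C5 is equatorial. From the chair the ring moves to a twist-boat.

How much does the ring pucker along the way, and does N2 stay pyramidal under its sulfonyl group? In the chair the total pucker of the ring is 0.55 Å, at the transition state 0.55 Å, in the twist-boat 0.76 Å. In the chair the sum of the three bond angles at N2 is about 355°, at the saddle point 358°, in the twist-boat about 355°.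

The potential was built to copy ωB97M-V with def2-TZVPD.

What energy does the passage cost?

Counting starts at the first minimum, with gas-phase electronic energy.

The path crosses a saddle point 10.5 kcal/mol above the start.

One initial conformer lies behind the barrier.

Counted from the start, the final form is 5.3 kcal/mol higher. The profile also gives 5.2 kcal/mol for the reverse step.

The step stops before the opposite chair, which was not computed.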